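`CC[C:2]#[N+:7][O-:4].N#C/[CH:1]=[CH:8]/Cl`

The five atoms C2, N7, O4, C8 and C1 form the ring of reacting atoms at the saddle point of this step, `CC[C:2]#[N+:7][O-:4].N#C/[CH:1]=[CH:8]/Cl>>CC[C:2]1=[N:7][O:4][C@@H:8](Cl)[C@@H:1]1C#N`. Three of them come from the nitrile oxide `CC[C:2]#[N+:7][O-:4]` and two from the alkene `N#C/[CH:1]=[CH:8]/Cl`. Read the left-hand side atom by atom. In the nitrile oxide, C2 carries an ethyl group and is triple-bonded to N7, N7 bears a formal positive charge, and O4, the terminal atom, bears a formal negative charge. The chain of C2, N7 and O4 has two ends, C2 and O4, and each of them needs a new bonding partner for a ring to close. In the alkene, C1 carries the cyano group and one hydrogen, C8 carries the chlorine and one hydrogen, and a double bond joins the two carbons. The product as drawn fixes which end meets which: C2 is joined to C1, the carbon with the cyano group, and O4 is joined to C8, the carbon with the chlorine. So two bonds form in this step, C2-C1 and O4-C8. The product `CC[C:2]1=[N:7][O:4][C@@H:8](Cl)[C@@H:1]1C#N` is a ring of five atoms. In it, C2-N7 drops to a double bond and C1-C8 drops to a single bond. N7 and O4 remain joined by a bond drawn single on both sides of the arrow, and neither atom carries a formal charge in the product. C8 now holds O4, the chlorine and one hydrogen besides C1, while C1 holds C2, the cyano group and one hydrogen besides C8. Both carbons are stereocentres as drawn.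

No structure was relaxed in a solvent: each number there rests on single points at the gas-phase geometries and is set against the gas phase; energies are electronic, at B3LYP-D3(BJ)/def2-SVP, the barrier counted from the complex of the two partners; 0.5 kcal/mol or less counts as about the same. The calculation finds a barrier of 19.4 kcal/mol in the gas phase for this step. In the reaction as drawn, the cyano group stays on C1 and the chlorine stays on C8. For acetonitrile, the conductor-like model lowers the barrier by 2.6 kcal/mol; SMD lowers it by 2.8 kcal/mol. For toluene, the conductor-like model lowers the barrier by 1.4 kcal/mol; SMD lowers it by 0.7 kcal/mol. The ethyl group stays on C2 from the reactant to the product. Of the two solvents in the conductor-like model, acetonitrile gives the lower barrier, by 1.2 kcal/mol. Charges are IAO charges. The labelled atoms, as drawn, are C2, N7 and O4 of the nitrile oxide and C1 and C8 of the alkene; at them C2-C1 and O4-C8 form, C2-N7 drops to a double bond, C1-C8 drops to a single bond, and N7-O4 stands single on both sides. The labelled atoms bear 0.15 e less charge, whatever its sign, at the transition state than at the reactant end of the path. In every 100 steps computed alike whose labelled atoms bear over 0.10 e less charge, signs aside, at the transition state, acetonitrile in the conductor-like model lowers the barrier in 31, raises it in 34 and leaves it about the same in 35: this step belongs to the 31 with the lower barrier; in SMD acetonitrile lowers this step's barrier.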